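`N#Cc1ccc(/[C:11]([CH:8]=[CH2:9])=[CH:1]/[CH:3]=[CH:7]\[CH3:10])cc1>>N#Cc1ccc([C:11](=[CH:8]/[CH3:9])/[CH:1]=[CH:3]\[CH:7]=[CH2:10])cc1`

`CCOC(=O)/[C:11]([CH:8]=[CH2:9])=[CH:1]/[CH:3]=[CH:7]\[CH3:10]>>CCOC(=O)[C:11](=[CH:8]/[CH3:9])/[CH:1]=[CH:3]\[CH:7]=[CH2:10]`

As drawn, from left to right, either reaction is a [1,7]-sigmatropic hydrogen shift.

The 4-cyanophenyl member and the ethoxycarbonyl member differ at one place: the group on C11. In the 4-cyanophenyl member that group is a benzene ring with a cyano group on the ring carbon opposite the point of attachment. In the ethoxycarbonyl member it is an ethyl ester, joined through its carbonyl carbon. The rest of the drawing is the same in both.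

Each molecule is an open chain of seven carbons, running C9, C8, C11, C1, C3, C7, C10. It has three double bonds, C8-C9, C1-C11 and C7-C3, with a methylene end at C9 and a methyl group at C10. In both reactions the H10-C10 bond breaks and the H10-C9 bond forms, which carries H10 from one end of the chain to the other. C8-C9, C1-C11 and C7-C3 drop to single bonds, while C10-C7, C11-C8 and C3-C1 rise to double bonds.

The changed group sits on C11, an atom in the chain that carries neither the breaking nor the forming bond to H10. C8 lies between C11 and C9, and C1, C3 and C7 lie between C11 and C10. The bond from C11 to the group stays intact. Each product is an open chain with three double bonds, a methyl group at C9, a methylene end at C10, and the group on C11.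

The numbers compared are electronic energies at B3LYP-D3(BJ)/def2-SVP; a barrier means, for both members, the height above the reactant at its lowest located minimum; the energies in both media rest on the geometries optimised in the gas phase; gaps of 1.0 kcal/mol or less are left uncalled.

In the gas phase one finds a barrier of 21.7 kcal/mol for the 4-cyanophenyl member and of 20.7 kcal/mol for the ethoxycarbonyl member; at 1.0 kcal/mol apart the two are too close to call.

In a conductor-like polarizable continuum model of toluene the barrier is 22.0 kcal/mol for the 4-cyanophenyl member and 20.9 kcal/mol for the ethoxycarbonyl member; between the two lies a gap of 1.1 kcal/mol, the ethoxycarbonyl member being the lower.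

The barriers move by +0.3 kcal/mol for the 4-cyanophenyl member and by +0.2 kcal/mol for the ethoxycarbonyl member between the gas phase and the conductor-like model of toluene; with its sign, as the ethoxycarbonyl member's barrier less the 4-cyanophenyl member's, the gap reads -1.0 kcal/mol and then -1.1 kcal/mol: a move of 0.1 kcal/mol.

For the 164 pairs counted in this class, which 66 reactions make up, a barrier's move has a median size of 0.3 kcal/mol, a gap's move one of 0.1 kcal/mol, and eight of ten gaps move by no more than 0.3 kcal/mol; 102 of the pairs have a gap that is called in the gas phase: in the conductor-like model of toluene the order is kept in 98 of these, turned round in none and too close to call in 4; the count holds this pair too.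

Where a further pair of the class comes in, the estimate of the gap in the conductor-like model of toluene is the gap in the gas phase, to within 0.3 kcal/mol in eight cases of ten; the barriers themselves move at least twice as far: 0.3 kcal/mol in the median against 0.1 kcal/mol; these numbers are on the change of medium alone, not on how true the continuum model is.

This pair's gap moves by 0.1 kcal/mol, within the 0.3 kcal/mol that eight of ten keep; and an order that cannot be called in the gas phase is called in the conductor-like model of toluene: the lower barrier is the ethoxycarbonyl member's.

How often such an estimate holds was counted on some computed cases of the class; for further cases it may hold less often.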